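`[H]/N=[N:3]\[C:9](=O)[O:7][CH3:4]`

Let's begin with the bonds to be made and broken, C4-N3, C4-O7 and C9-N3, and you can read them off this step: `[H]/N=[N:3]\[C:9](=O)[O:7][CH3:4]>>[H]/N=[N:3]/[CH3:4].O=[C:9]=[O:7]`. The steps classed with this one are steps that start from one molecule, taken from two public data sets and computed anew; they share one pattern of bonds with it: a carbon-nitrogen bond forms, a carbon-nitrogen bond breaks, a carbon-oxygen bond breaks and a carbon-oxygen single bond becomes a double bond. The class takes in which changing bonds share an atom and leaves out all else in a structure; in size the members go up to 10 non-hydrogen atoms.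

What are you looking at on the left? A diazene: N3 is double-bonded to a second nitrogen that carries a hydrogen, and N3 also holds C9, the carbonyl carbon of a methyl ester group. That hydrogen and C9 are drawn cis across the nitrogen-nitrogen double bond. C9 has three neighbours: N3, a carbonyl oxygen and O7. O7 links C9 to C4, and C4 is the methyl carbon with its three hydrogens. Where does the methyl carbon go? From O7 to N3: C4-O7 breaks and C4-N3 forms; C9-N3 breaks and C9-O7 rises to a double bond. At the saddle point the reacting atoms N3, C9, O7 and C4 make a ring of four atoms. And what comes out? Two molecules. One is methyldiazene, `[H]/N=[N:3]/[CH3:4]`, where N3 now bears the methyl group, with the hydrogen and C4 drawn trans. The other is carbon dioxide, `O=[C:9]=[O:7]`, with C9 double-bonded to both its oxygens.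

The geometries come from B3LYP-D3(BJ)/def2-SVP; the barriers, electronic energies in the gas phase, count from the minimum at the reactant end of the path. 57.2 kcal/mol at M06-2X/def2-TZVP, 53.8 kcal/mol at ωB97M-V/def2-TZVP: this step's barrier moves by -3.4 kcal/mol between the two. Among the 128 steps of its class computed alike the median move is -2.5 kcal/mol; between -3.8 kcal/mol and -1.5 kcal/mol lie eight of ten: this step lies inside that span. The barrier at ωB97M-V/def2-TZVP of a next step computed alike is estimated by its barrier at M06-2X/def2-TZVP with the class's median added, give or take 1.3 kcal/mol: eight of ten or more of the counted steps lay inside. Two distances for this step: 3.4 kcal/mol between its barriers at M06-2X/def2-TZVP and at ωB97M-V/def2-TZVP as they stand, 0.9 kcal/mol once the median is added (54.7 kcal/mol): the latter is within the allowance. This step is itself among the 128 steps counted.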